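Notes to self, reading the reacting atoms off the drawing: `C[C:5]#[N+:8][N-:2][C:7](c1ccc(F)cc1)=[CH2:6]>>C[C:5]1=[N:8][N:2]=[C:7](c2ccc(F)cc2)[CH2:6]1`. C5 carries a methyl group, C7 carries a para-fluorophenyl group, and C6 is a methylene end with two hydrogens. The step drawn here, read from left to right, is a 1,5-electrocyclisation of an N-vinyl nitrile imine.

Left side: an open chain, with the fluorophenyl ring as its one ring. C5 is triple-bonded to N8, which bears the formal plus charge; N8 is bonded to N2, which bears the formal minus charge; N2 is singly bonded to C7, and C7 is double-bonded to C6. Right side: a neutral molecule with a new five-membered ring of three carbons and two nitrogens, attached to the fluorophenyl ring. One bond is new: C5-C6, a single bond that joins the methyl-bearing carbon to the methylene end and closes the ring. No bond breaks as drawn, and no atom leaves, so the two sides are isomers. C5-N8 drops to a double bond. N2-C7 rises to a double bond. C7-C6 drops to a single bond. In the product, C6 stands between C5 and C7 as the ring's methylene.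

Only the level of the energy changes: the geometries are those of B3LYP-D3(BJ)/def2-SVP; a reaction energy is the difference between the reactant and the product, each at its lowest located minimum; all energies are electronic energies in the gas phase. At B3LYP/def2-SVP this step's reaction energy is -40.6 kcal/mol; at B3LYP-D3(BJ)/def2-SVP it is -41.7 kcal/mol; that is a shift of -1.1 kcal/mol. Within the class, over 133 counted steps, shifts run from -2.1 kcal/mol to -0.7 kcal/mol in eight cases of ten, with a median of -1.5 kcal/mol; this step, one of those counted, lies inside that span. On a further step of the class, take 1.5 kcal/mol off the value at B3LYP/def2-SVP, and the result estimates its reaction energy at B3LYP-D3(BJ)/def2-SVP, allowing 0.8 kcal/mol, as far as that span reaches from the median; that margin is on the change of level alone. Applied to this step, the rule turns -40.6 kcal/mol into -42.1 kcal/mol (less 1.5 kcal/mol), against -41.7 kcal/mol at B3LYP-D3(BJ)/def2-SVP; the difference, 0.4 kcal/mol, is inside the margin. With the geometries unchanged, a better level, ωB97M-V/def2-TZVP, gives this step a reaction energy of -52.1 kcal/mol.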